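Let us put one molecule on the board, `C[C:8](=[CH2:7])[O:3][CH2:6]/[CH:4]=[CH:1]/c1ccc(F)cc1`, and draw two paths from it to one product, `C=C[C@@H](CC(C)=O)c1ccc(F)cc1`. The bonds that change are the same on both paths, and a name tells the paths apart: one is the chair path, the other the boat path. Here is the reaction with its labels: `C[C:8](=[CH2:7])[O:3][CH2:6]/[CH:4]=[CH:1]/c1ccc(F)cc1>>C[C:8]([CH2:7][C@@H:1](c1ccc(F)cc1)[CH:4]=[CH2:6])=[O:3]`.

We walk along the chain. C8 carries a methyl group, is double-bonded to the methylene end C7, and is bound to O3. From O3 we go to C6, then to C4, and C4 is double-bonded to C1, which bears the fluorophenyl ring. The chain therefore runs C7, C8, O3, C6, C4, C1, and its two ends are C7 and C1. C7-C1 forms and O3-C6 breaks in the same step. C8-O3 rises to a double bond and C6-C4 rises to a double bond, while C7-C8 drops to a single bond and C4-C1 drops to a single bond. We end with a ketone at C8 and a terminal alkene between C4 and C6, and C1 is now a stereocentre.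

At the saddle point the reacting atoms form a ring of six atoms. On the chair path these six lie roughly as in the chair form of cyclohexane, not as in its boat form; on the boat path they lie roughly as in the boat form, not as in its chair form.

That leaves us some questions for the board. How far has each of the two bonds come at each saddle point? How high is the barrier on each path? And where do the two saddle points differ?

We need one convention in hand when we talk about bonds changing: by bond order is meant the Wiberg bond order in the IAO basis, by charge the IAO charge, at B3LYP-D3(BJ)/def2-SVP. As for where the saddle points stand along the way, the transition state is central in both paths. Take the chair path and look at the bond being made and the bond being broken. Which has come further? At the chair transition state, C7-C1 is less advanced than O3-C6. Now we put that question to the boat path. At the boat transition state, C7-C1 is less advanced than O3-C6.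

We turn to the heights of the two barriers. Here the level is ωB97M-V/def2-TZVP//B3LYP-D3(BJ)/def2-SVP in the gas phase, energies are told in electronic energy and a barrier is measured from the reactant at its lowest located minimum, save where something else is named. For our pair, from the boat path to the chair path the barrier in electronic energy above the reactant at its lowest located minimum at ωB97M-V/def2-TZVP//B3LYP-D3(BJ)/def2-SVP in the gas phase goes down by 2.9 kcal/mol, from 35.3 kcal/mol to 32.4 kcal/mol. With both numbers on the board, the chair path is favoured over the boat path, of the paths computed.

What sets the two saddle points apart? We start with how the changes in bonding keep pace with one another. The synchronicity at the chair transition state, 0.69, is larger than that at the boat transition state, 0.62. Where do the two stand alike? The two paths are about the same in the mean share of their change in bond order that the two forming and breaking bonds have made, the charge on C7, the charge on O3, the charge on C6 and the charge on C1, all at the transition state.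

We look next at the far end of each path, the product. The reaction energy in electronic energy between the reactant and the product, each at its lowest located minimum at ωB97M-V/def2-TZVP//B3LYP-D3(BJ)/def2-SVP in the gas phase on the boat path, -17.4 kcal/mol, and that on the chair path, -17.4 kcal/mol, are about the same. A second pair of barriers goes on the board: the barrier in electronic energy above the reactant at its lowest located minimum at B3LYP-D3(BJ)/def2-SVP in the gas phase on the boat path, 28.5 kcal/mol, is higher than that on the chair path, 26.6 kcal/mol.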